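`CO[C:3]1=[CH:7][C:6](=O)[C@@H:8]1C1OCCO1`

Start with what you can read off the drawing. C3 carries a methoxy group, C6 carries a carbonyl oxygen, and C7, between them, carries one hydrogen. C8 carries one hydrogen and a dioxolane ring, attached through the ring carbon that stands between that ring's two oxygen atoms. The reaction as drawn is `CO[C:3]1=[CH:7][C:6](=O)[C@@H:8]1C1OCCO1>>CO/[C:3]([CH:7]=[C:6]=O)=[CH:8]\C1OCCO1`. As drawn, from left to right, this step is an electrocyclic ring opening of a cyclobutenone to a vinylketene.

What is the reactant? It holds a ring of four carbon atoms, with a ketone and one carbon-carbon double bond inside that ring. Go round it and you meet C3, double-bonded to C7; then C7, joined to the carbonyl carbon C6; then C6, joined to C8; and C8 closes the ring back to C3. C8 is the one saturated carbon of the ring, and it is a stereocentre as drawn.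

Which ring bond goes? C6-C8 breaks, so the ring opens and you are left with a chain. What is new at the carbonyl end? C6-C7 rises to a double bond, and C6 now bears two double bonds, one to its oxygen and one to C7. And at the other end? C3-C8 rises to a double bond, while C7-C3 drops to a single bond. C3 still bears the methoxy group, and C8 now bears its hydrogen and the dioxolane ring at the end of the new double bond, with the methoxy group and the dioxolane ring drawn on the same side of it.

Both barriers are electronic energies in the gas phase, counted from the reactant at its lowest located minimum, on geometries from B3LYP-D3(BJ)/def2-SVP. 25.2 kcal/mol at B3LYP/def2-SVP, 24.7 kcal/mol at B3LYP-D3(BJ)/def2-SVP: this step's barrier moves by -0.5 kcal/mol between the two. For that change the class's median is -0.5 kcal/mol over 578 steps computed alike; eight of ten lie between -1.3 kcal/mol and +0.1 kcal/mol; this step lies inside that span. The class's median move, -0.5 kcal/mol, is small: what counts on a next step of this class computed alike is the allowance: the barrier at B3LYP/def2-SVP with the median added came within 0.8 kcal/mol of the barrier at B3LYP-D3(BJ)/def2-SVP in eight of ten or more of these steps. On this step itself 25.2 kcal/mol with the median added gives 24.7 kcal/mol, 0.0 kcal/mol from the 24.7 kcal/mol at B3LYP-D3(BJ)/def2-SVP: within that allowance.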